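Here is the structure you asked about: `Clc1c[cH:5][c:8]([c:6](c1)[Cl:1])-[c:2]1[n:3](c(Sc2sc3cc(Cl)ccc3n2)n[n:7]1)[CH3:4]`. You wanted to know how this molecule moves and what that motion costs, and the best way in is to read it from the chlorine end. Both geometries and energies were produced by OrbMol v2, which is a neural network potential. Start at the chlorine on the benzene ring, walk across that ring into the fused thiazole ring, with its sulfur and its nitrogen, and stop at the carbon bonded to both of those atoms. From that carbon a sulfur atom bridges to a triazole ring. Go round the triazole from the carbon bearing that sulfur, past a ring nitrogen and then N7, and you arrive at C2. Here the walk leaves the ring along C2-C8, a single bond, and enters a second benzene ring, which carries a chlorine on C6 and another on the carbon across the ring from C8.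

That single bond is the moving part. What happens here is the passage of two linked aromatic rings through one plane. Around C2-C8, N3 bears a methyl group, N7 is bare, C6 bears a chlorine and C5 bears a hydrogen.

The drawing leaves several things open. Which atoms have to get past each other as the ring turns? How far do the two rings sit from a common plane at each stage? Does the bond between them change length? How near do the passing atoms come? What does the whole passage cost, and does the molecule finish level with where it began?

Going through the plane brings N3 past C5 and N7 past C6. At the outset the angle between the two ring planes is about 65°, at the top 1°, at the finish about 60°. At the top the torsion angle N3-C2-C8-C6 comes to -178°. C2-C8 is 1.47 Å at the outset, 1.48 Å at the top and 1.47 Å at the finish. At the outset the angle C2-C8-C5 is 120°, at the top 121°, at the finish 119°. At the top, where N3 meets C5, H4···H5 is down to 2.00 Å. Where N7 passes C6, N7···Cl1 closes to 2.86 Å at the top.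

Now for the energies. The measure is gas-phase electronic energy, from the starting minimum, where nothing else is named. The passage takes a climb of 9.9 kcal/mol in electronic energy to the saddle point, and the same step amounts to a barrier of 11.3 kcal/mol in free energy at 298 K, low modes after Grimme. The path was followed from a single starting conformer. The end lies at 0.5 kcal/mol in electronic energy against the start, which counts as level. The free energy of the step at 298 K comes to 0.6 kcal/mol. The same calculation stands behind all of these energies. The potential stands in for ωB97M-V/def2-TZVPD. The ring can also turn the other way round, with different atoms meeting. Only this passage was computed, not the one that brings N3 past C6.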